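How high is the barrier for `c1cc([C@@H:8]([CH:9]=[CH2:4])[S:2][C:1]#[N:6])co1>>c1cc(/[CH:8]=[CH:9]\[CH2:4][N:6]=[C:1]=[S:2])co1`, and what does its transition state look like?

The forecaster thought that the furan ring on C8 would stabilise positive charge there as the bond to sulfur stretched. Before we follow that thought, let us read the drawing together. In the reactant, C8 carries the furan ring, S2 and the alkene carbons C9 and C4. S2 is joined to the cyano carbon C1, and C1 is triply bonded to N6. In the product, C8 and C9 share a double bond, C4 is a methylene end bonded to N6, and N6, C1 and S2 make up the isothiocyanate group. So N6-C4 forms and S2-C8 breaks. C9-C4 drops to a single bond, C8-C9 rises to a double bond, and C1-S2 rises to a double bond. N6-C1 is triple on the left and double on the right. The reacting atoms form a ring of six atoms at the transition state.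

The step drawn here, read from left to right, is a [3,3]-sigmatropic rearrangement of an allylic cyanate or thiocyanate to an isocyanate or isothiocyanate.

Now back to the forecaster. It reasoned that the furan ring should also conjugate with the new double bond between C8 and C9. It argued that the product should be the stabler side for that reason and for its isothiocyanate group. It expected these effects to lower the barrier relative to an unsubstituted allyl thiocyanate. It expected a looser, more dissociative transition state as well. The forecaster pictured the breaking S2-C8 bond stretched a long way while N6-C4 would still be long. The forecaster concluded that the transition state would be early, because the step should release energy and the saddle should be loose. It guessed a figure for the barrier and one for each of the two lengths.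

Let us take the calculation one question at a time, beginning with the energies. Here energies are given in electronic energy at ωB97M-V/def2-TZVP//B3LYP-D3(BJ)/def2-SVP in the gas phase and a barrier is counted from the reactant at its lowest located minimum, unless something else is named. Over the whole step the calculation has a reaction energy of -6.1 kcal/mol at ωB97M-V/def2-TZVP//B3LYP-D3(BJ)/def2-SVP in the gas phase, in electronic energy, between the reactant and the product, each at its lowest located minimum. For the climb you asked about, it arrives at a barrier of 25.2 kcal/mol at ωB97M-V/def2-TZVP//B3LYP-D3(BJ)/def2-SVP in the gas phase, in electronic energy, above the reactant at its lowest located minimum. The blind forecast of 22.0 kcal/mol for the barrier in electronic energy above the reactant at its lowest located minimum at ωB97M-V/def2-TZVP//B3LYP-D3(BJ)/def2-SVP in the gas phase was 3.2 kcal/mol too low.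

Next comes the geometry. The saddle point carries a single imaginary frequency of 204i cm-1. Of the bond that breaks, the path shows S2-C8 measuring 1.91 Å at the reactant end of the path and then S2-C8 measuring 2.73 Å at the transition state. The forecast of 2.55 Å for S2-C8 was 0.18 Å too short. The forming bond ends up with N6-C4 measuring 1.44 Å at the product end of the path, and the saddle point has N6-C4 measuring 2.30 Å at the transition state. For this bond, the forecast of 2.25 Å for N6-C4 was 0.05 Å too short, which counts as a hit.

That leaves the electrons, and here the bond orders are of Wiberg's kind, in the IAO basis and the charges are IAO charges, at B3LYP-D3(BJ)/def2-SVP. The two bonds at the centre of the step carry an S2-C8 bond order of 0.25 at the transition state and an N6-C4 bond order of 0.22. Around the ring of reacting atoms, the saddle point also has a C1-S2 bond order of 1.49 and a C8-C9 bond order of 1.41. Beside them stand an N6-C1 bond order of 2.44 and a C9-C4 bond order of 1.52. Sulfur appears as S2 with a charge of 0.21 e at the reactant end of the path and then S2 with a charge of -0.05 e at the transition state. For nitrogen the path has N6 with a charge of -0.24 e at the reactant end of the path and then N6 with a charge of -0.33 e at the transition state.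

Now we can turn to the second part of your question. Along the path the bonds change in one stage, and along the path S2-C8 changes before N6-C4. In the motion across the saddle, N6-C4 makes up 72% of the stretching of the two forming and breaking bonds in the imaginary mode, and S2-C8 makes up 28% of the stretching of the two forming and breaking bonds in the imaginary mode. At the transition state, N6-C4 is less advanced than S2-C8. In terms of bond order, S2-C8 has covered 72% of the way to its product bond order at the transition state, and N6-C4 has covered 22% of the way to its product bond order. On average the two forming and breaking bonds stand at 47% of their change in bond order. On the look of the saddle as a whole, the blind forecast that the transition state would be early does not hold: this is a central transition state.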